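The methyl member: `C[CH:8]=[N+:9]=[N-:3].Fc1cc(F)cc(C[C:4]#[CH:7])c1>>C[C@@H:8]1[N:9]=[N:3][C:4](Cc2cc(F)cc(F)c2)=[CH:7]1`. The hydrogen member: `[CH2:8]=[N+:9]=[N-:3].Fc1cc(F)cc(C[C:4]#[CH:7])c1>>Fc1cc(F)cc(C[C:4]2=[CH:7][CH2:8][N:9]=[N:3]2)c1`.

Taken from left to right as drawn, each of the two reactions is a 1,3-dipolar cycloaddition of a diazo compound to an alkyne.

Both reactions share their alkyne. On each left-hand side stands the same terminal alkyne, with a triple bond between C4 and C7; C7 carries a hydrogen atom, and C4 a methylene link to a phenyl ring bearing two fluorine atoms. Beside it stands a diazo compound, a chain of C8, N9 and N3 in which N9 carries a formal positive charge and N3 a formal negative one, with double bonds C8-N9 and N9-N3. On each right-hand side stands a single molecule, a ring of five atoms, C8, N9, N3, C4 and C7, with no formal charges. Two bonds are new there: C8-C7 and N3-C4. No bond between the labelled atoms is gone from the drawing. C8-N9 drops to a single bond, and C7-C4 drops to a double bond. The one group that is changed stands on C8: in the methyl member C8 carries a methyl group and a hydrogen atom, in the hydrogen member two hydrogen atoms. The group sits directly on an atom whose bonds change, on both sides: on the left-hand side at the carbon end of the diazo chain, on the right-hand side on the ring carbon bonded to N9 and C7.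

The four reaction energies are electronic energies, computed for the gas phase; structures are not part of the comparison: reactants and products are those optimised at B3LYP-D3(BJ)/def2-SVP for both levels; two reaction energies within 1.0 kcal/mol of each other are too close to call; otherwise the more negative one is named as the lower; both reaction energies are defined alike: the difference between the separate, relaxed molecules of the two sides, with the left-hand side subtracted. For the reaction energy at M06-2X/def2-TZVP the calculation returns -54.6 kcal/mol for the methyl member and -53.9 kcal/mol for the hydrogen member; with a difference of 0.7 kcal/mol no lower member is named. At ωB97M-V/def2-TZVP the methyl member shows a reaction energy of -59.8 kcal/mol, the hydrogen member one of -58.5 kcal/mol: a difference of 1.3 kcal/mol, and the methyl member lies lower. On paper, the hydrogen member's reaction forwards and the methyl member's backwards add up to an exchange, whose energy is the hydrogen member's reaction energy less the methyl member's. The step from M06-2X/def2-TZVP to ωB97M-V/def2-TZVP changes the reaction energy of the methyl member by -5.2 kcal/mol and that of the hydrogen member by -4.6 kcal/mol; with its sign, the difference is +0.7 kcal/mol before and +1.3 kcal/mol after the change, 0.6 kcal/mol apart. Within the class (329 counted pairs from 315 reactions), 0.4 kcal/mol is the median size of a difference's change, 5.1 kcal/mol that of a reaction energy's shift; in eight pairs out of ten the change is 0.7 kcal/mol or less; a lower member can be named at M06-2X/def2-TZVP in 261 pairs: at ωB97M-V/def2-TZVP the same member is lower in 254, the other in none, and the call is too close in 7; this pair is one of the pairs counted for the class. If a pair is a new one of this class, take the difference as it stands at M06-2X/def2-TZVP and use that value at ωB97M-V/def2-TZVP: eight pairs out of ten stay within 0.7 kcal/mol; the lower member stays the lower in 254 of 261 pairs that can be ranked; for a single reaction energy the median shift is 5.1 kcal/mol: at least twice a difference's 0.4 kcal/mol; whether either level is right in itself, these counts do not say. This pair's own difference changes by 0.6 kcal/mol between the two settings, within the rule's 0.7 kcal/mol; the call is too close at M06-2X/def2-TZVP; at ωB97M-V/def2-TZVP the lower reaction energy belongs to the methyl member.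

How often such an estimate holds was counted on some computed cases of the class; for further cases it may hold less often.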